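Look for two new bonds in `[CH:9]#[N+:7][CH2-:4].FC(F)(F)Oc1ccc([C:2]#[N:6])cc1>>FC(F)(F)Oc1ccc([C:2]2=[N:6][CH2:4][N:7]=[CH:9]2)cc1`: C9-C2 and C4-N6. As drawn, from left to right, this step is a 1,3-dipolar cycloaddition of a nitrile ylide to a nitrile.

What are the two partners? The ylide, `[CH:9]#[N+:7][CH2-:4]`, is a chain of three heavy atoms: C9, N7 and C4. C9 carries one hydrogen and is joined to N7 by a triple bond. N7 bears the formal positive charge. C4 is a methylene end with the formal negative charge, and a single bond joins it to N7. The nitrile, `FC(F)(F)Oc1ccc([C:2]#[N:6])cc1`, has C2 joined to N6 by a triple bond. What sits on C2? A benzene ring, bonded directly to it, and at the para position of that ring stands a trifluoromethoxy group. N6 carries no substituent at all, and C2 carries no hydrogen.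

So what has to happen? The two ends of the ylide have to reach the two ends of the nitrile's triple bond: C9 goes to C2, and C4 goes to N6. C9-C2 forms, a new carbon-carbon bond. C4-N6 forms, a new carbon-nitrogen bond. C2-N6 drops to a double bond. And what is broken? Every pair of atoms bonded on the left is still bonded on the right, so no bond is lost outright.

Now read the product, `FC(F)(F)Oc1ccc([C:2]2=[N:6][CH2:4][N:7]=[CH:9]2)cc1`. It holds a five-membered ring with two nitrogen atoms. Walk round that ring: C2, N6, C4, N7, C9, and back to C2. Where has the methylene group ended up? C4 stands between N6 and N7, with a single bond to each, and it still carries its two hydrogens. C9 keeps its hydrogen, and a double bond joins it to N7. C2 keeps the benzene ring and is joined to N6 by a double bond. The trifluoromethoxy group stays at the para position of the benzene ring, and none of its atoms takes part in the bond changes.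

How far a bond has come means the share that it has made of its change in Wiberg bond order between the path's two ends; energies are electronic, at B3LYP-D3(BJ)/def2-SVP, in the gas phase, counted from the complex of the two partners. This step's barrier is 12.9 kcal/mol and its reaction energy -56.0 kcal/mol. The saddle point has C9-C2 at 2.28 Å (bond order 0.28) and C4-N6 at 2.35 Å (bond order 0.22). There the two forming bonds have come 24% of their way on the mean; in its class, 32 steps computed alike, the median is 23% and eight of ten lie between 18% and 24%: this step lies at the upper edge of that span, within a point of its end. Cut in two at their median reaction energy, -57.0 kcal/mol, these steps part so: the more downhill half has its saddle points at a median of 22%, the other half at 24%: in this class the bonds have come less far at the saddle points of the more downhill steps; this step is of the less downhill half. Beside two other classes computed alike, from the most downhill on, each with its median reaction energy and the median of how far the bonds have come at its saddle points: this step's own class, 32 steps: -57.0 kcal/mol, 23%; 157 steps of the kind a Diels-Alder reaction of a 2-pyrone with an alkyne: -31.9 kcal/mol, 33%; 65 steps of the kind a sulfoxide syn elimination: +1.2 kcal/mol, 50%. Eight of ten or more of the steps of this step's class keep within 5 points of its median; allow for as much on a next step of the class; less far the more downhill that next step is. At the more reliable ωB97M-V/def2-TZVP the median reaction energy for the sulfoxide syn elimination would be about +10 kcal/mol in place of +1.2 kcal/mol.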